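In `c1(cc([C@H](C)c2n[c:2]([O-:4])on2)ccc1-c1ccc(cc1)C(F)(F)F)F.[CH3:8][Br:5]>>c1([C@H](C)c2n[c:2](on2)[O:4][CH3:8])ccc(c(c1)F)-c1ccc(cc1)C(F)(F)F.[Br-:5]` one bond has to be made, O4-C8, and one has to be broken, C8-Br5. The change drawn is an SN2 attack on an alkyl halide by an aryloxide. In the substrate the formal negative charge sits on O4, which is bonded to C2 of the ring; in the bromomethane C8 carries three hydrogens and Br5. In the products O4 bears the methyl group, and Br5 stands alone as bromide with the negative charge. One saddle point lies between these two sides, and its barrier can be quoted as several different numbers, all of them correct. How high is it in bare electronic energy? How far does the figure move when the kind of energy changes? And how far does it move when the zero of the count changes? Barriers count from the isolated molecules, as gas-phase electronic energy, where nothing else is named. The neural network potential OrbMol v2 yielded both geometries and energies. On this convention the step has a barrier of 6.5 kcal/mol above the isolated molecules, in electronic energy. The next kind of energy available for this saddle point is free energy. Free energy (Grimme's treatment of low modes, at 298 K and 1 atm) instead of electronic energy lifts the barrier from the separate molecules by 12.7 kcal/mol. In that treatment each vibration's entropy lies between that of a harmonic oscillator and that of a free rotor, the softer the vibration the closer to the rotor, while zero-point energy and enthalpy stay harmonic. The step then has a barrier of 19.2 kcal/mol above the isolated molecules, in free energy. Now the zero of the count: what becomes of the figure when the two partners are taken as one bound pair? The same saddle point shows a barrier of 17.6 kcal/mol above the partners' complex, in electronic energy. From the two partners' complex the electronic barrier is 11.1 kcal/mol higher than from the isolated molecules. The free-energy figure on this count is a barrier of 19.6 kcal/mol above the partners' complex, in free energy. A single starting conformer stands behind the barrier. The potential approximates ωB97M-V/def2-TZVPD.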